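In `CO[C:6](=O)[C@@:4]1(C)[CH:2]=[CH:9][CH:5]=[C:8]1COC(C)=O>>CO[C:6](=O)[C@@:8]1(COC(C)=O)[C:4](C)=[CH:2][CH:9]=[CH:5]1`, the bond to be made is C6-C8 and the bond to be broken is C6-C4. The step drawn here, read from left to right, is a [1,5]-sigmatropic shift of an acyl group around a cyclopentadiene ring. The reactant, `CO[C:6](=O)[C@@:4]1(C)[CH:2]=[CH:9][CH:5]=[C:8]1COC(C)=O`, is a cyclopentadiene with two substituted ring carbons side by side. Its ring of five carbons runs C4, C2, C9, C5, C8 and closes back on C4. C4 is the saturated ring carbon: it holds a methyl group and a methyl ester group, and its ring neighbours are C2 and C8. It is also the stereocentre of the reactant, with four different groups on it. C6 is the carbonyl carbon of that ester, so the ester is tied to the ring through this one carbon. As drawn, the ring double bonds are C2-C9 and C5-C8, joined by the single bond C9-C5. C2, C9 and C5 each carry one hydrogen. C8 carries an acetoxymethyl group: a methylene end joined to the ring, with an acetate oxygen on that methylene. The ester group has C8, the ring neighbour of C4, as its new point of attachment. It keeps its methoxy group and its carbonyl oxygen, and the methyl group and the acetoxymethyl group stay on their ring carbons. In the ring, C4-C2 rises to a double bond and C5-C9 rises to a double bond, while C8-C5 drops to a single bond and C9-C2 drops to a single bond. The product, `CO[C:6](=O)[C@:8]1(COC(C)=O)[CH:5]=[CH:9][CH:2]=[C:4]1C`, is again a cyclopentadiene, now with C8 as its saturated ring carbon and stereocentre, holding the ester group and the acetoxymethyl group. C4 now bears the methyl group on a ring double bond. Barriers from the reactant at its lowest located minimum, in electronic energy, in the gas phase, on geometries optimised at B3LYP-D3(BJ)/def2-SVP. At M06-2X/def2-TZVP this step's barrier is 32.4 kcal/mol, at ωB97M-V/def2-TZVP 33.9 kcal/mol: a move by +1.5 kcal/mol. Over 136 steps of the class, computed alike, that change has a median of +1.6 kcal/mol; its middle eight tenths run from +1.2 kcal/mol to +1.9 kcal/mol: this step lies inside that span. The barrier at M06-2X/def2-TZVP with the class's median added came within 0.4 kcal/mol of the barrier at ωB97M-V/def2-TZVP in eight of ten or more of these steps: allow for as much on a next step of the class. On this step itself 32.4 kcal/mol with the median added gives 34.0 kcal/mol, 0.1 kcal/mol from the 33.9 kcal/mol at ωB97M-V/def2-TZVP: within that allowance; with nothing added the two barriers lie 1.5 kcal/mol apart; this step is itself among the 136 steps counted.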